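Which bonds form and break in the step `O=[N+]([O-])c1cccc(/[CH:5]=[CH:6]/[CH2:3][S:2][C:1]#[N:4])c1>>O=[N+]([O-])c1cccc([C@@H:5]([N:4]=[C:1]=[S:2])[CH:6]=[CH2:3])c1`, and what stands at the reacting atoms on each side? In the reactant, C3 is a methylene carbon between S2 and C6, and S2 carries the cyano group, with C1 triple-bonded to N4. C6 and C5 each bear one hydrogen and share a double bond drawn trans, and C5 also holds a benzene ring with a nitro group meta to the chain. The step drawn here, read from left to right, is a [3,3]-sigmatropic rearrangement of an allylic cyanate or thiocyanate to an isocyanate or isothiocyanate. The reactant is an allylic thiocyanate and the product an isothiocyanate. S2, C1, N4, C5, C6 and C3 are the reacting atoms, and they form a ring of six atoms at the transition state. The new bond is N4-C5, and S2-C3 breaks. C1-S2 rises to a double bond, while N4-C1, triple in the reactant, is drawn double in the product. C1 therefore has double bonds to both N4 and S2. C3-C6 rises to a double bond and C6-C5 drops to a single bond, which makes C3 the methylene end of a terminal vinyl group. In the product, C5 carries four different groups: the isothiocyanate nitrogen N4, one hydrogen, the nitrophenyl ring and the vinyl group through C6. It is a stereocentre, drawn with one defined configuration.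

The energies are electronic, in the gas phase; one set of geometries, optimised at B3LYP-D3(BJ)/def2-SVP, serves both levels; a reaction energy is the difference between the reactant and the product, each at its lowest located minimum. This step's reaction energy reads -6.2 kcal/mol at B3LYP-D3(BJ)/def2-SVP and -0.4 kcal/mol at ωB97M-V/def2-TZVP, a shift of +5.8 kcal/mol. Within the class, over 378 counted steps, the shift has a median of +5.6 kcal/mol, eight of ten from +2.3 kcal/mol to +8.8 kcal/mol; among those counted, this step lies inside that span. On a further step of the class, the reaction energy at ωB97M-V/def2-TZVP is estimated as the one at B3LYP-D3(BJ)/def2-SVP plus 5.6 kcal/mol, allowing 3.3 kcal/mol, as far as that span reaches from the median; what the margin covers is the shift's spread among the counted steps, not the error of either level. Applied to this step, the rule turns -6.2 kcal/mol into -0.6 kcal/mol (plus 5.6 kcal/mol); the value computed at ωB97M-V/def2-TZVP is -0.4 kcal/mol, 0.2 kcal/mol away, inside the margin.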